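`O=[C:2]=[C:7](Cl)Cl.CC[C:3]#[C:4]C(C)(C)C`

Both reactions share one partner, `O=[C:2]=[C:7](Cl)Cl`, with two chlorine atoms on C7 and an oxygen on C2. They also share the frame of the other partner: C3 and C4 joined by a triple bond, with an ethyl group on C3. In both, two bonds form, C7-C4 and C2-C3. Each product is drawn with a four-membered ring. The tert-butyl member is drawn as `O=[C:2]=[C:7](Cl)Cl.CC[C:3]#[C:4]C(C)(C)C>>CC[C:3]1=[C:4](C(C)(C)C)[C:7](Cl)(Cl)[C:2]1=O`, and the chloro member as `O=[C:2]=[C:7](Cl)Cl.CC[C:3]#[C:4]Cl>>CC[C:3]1=[C:4](Cl)[C:7](Cl)(Cl)[C:2]1=O`.

One thing differs: the group on C4, tert-butyl in one member and chlorine in the other. C4 is an atom that gains a bond, so the group sits directly on a reacting atom. What has to be known before anything is said about that group? Does the change touch the barrier at all, and by how much? What do the two transition states look like, bond by bond? Where does each path end?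

The barrier comes first, and a number needs its terms. Unless something else is named, barriers are counted from the complex of the two partners and given in electronic energy, in the gas phase, at ωB97M-V/def2-TZVP//B3LYP-D3(BJ)/def2-SVP. The calculation finds that going from the chloro member to the tert-butyl member lowers the barrier in electronic energy above the complex of the two partners at ωB97M-V/def2-TZVP//B3LYP-D3(BJ)/def2-SVP in the gas phase by 5.3 kcal/mol, from 19.8 kcal/mol to 14.5 kcal/mol.

A pair of barriers says nothing yet about the saddle points themselves, and those call for a measure of bonding. The bond orders are of Wiberg's kind, in the IAO basis, at B3LYP-D3(BJ)/def2-SVP. Where on the path does each saddle point stand? The transition state is early in both members.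

The group stands on C4, and the bond to ask about next is C7-C4, set against C2-C3 at the other end of the partner. Which of the two new bonds has come further in each member? At the transition state of the chloro member, C2-C3 is further along than C7-C4, and at the transition state of the tert-butyl member, C7-C4 is less advanced than C2-C3. A ranking inside each member still leaves the amounts open. Do the shares of bond-order change differ from one member to the other, and how evenly do the two bonds change? The two members are about the same in the mean share of their change in bond order that the two forming bonds have made, the share of its change in bond order that C7-C4 has made, the share of its change in bond order that C2-C3 has made and the synchronicity, all at the transition state.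

Each product keeps its group on C4, and the end of the path needs a number of its own. In the calculation, the reaction energy in electronic energy between the minima at the two ends of the path at ωB97M-V/def2-TZVP//B3LYP-D3(BJ)/def2-SVP in the gas phase for the tert-butyl member, -52.9 kcal/mol, is higher than that for the chloro member, -58.9 kcal/mol.

One check remains, on the method behind the barriers. A second method yields a barrier for the chloro member of 15.6 kcal/mol in electronic energy above the complex of the two partners at B3LYP-D3(BJ)/def2-SVP in the gas phase, alongside a barrier for the tert-butyl member of 11.8 kcal/mol in electronic energy above the complex of the two partners at B3LYP-D3(BJ)/def2-SVP in the gas phase.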